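`C=[C-:2]/[NH+:5]=[C:7](\C)O.C[CH2:1]C`

The bonds that have to be made and broken run between the named atoms C1, C2, C7, H1 and N5 of the reaction as drawn: `C=[C-:2]/[NH+:5]=[C:7](\C)O.C[CH2:1]C>>C=[C:2]([NH:5][CH:7](C)O)[CH:1](C)C`. A class here gathers steps in which the same bonds change; in this step a carbon-carbon bond forms, a carbon-hydrogen bond forms, a carbon-hydrogen bond breaks and a carbon-nitrogen double bond becomes a single bond; its fellow members are steps that start from two molecules, from a public data set, recomputed here. For the class it counts which bonds change and which of them share an atom, nothing else in the molecules; no member has more than 10 non-hydrogen atoms. One molecule is neutral overall, with two formal charges on neighbouring atoms: C2 is drawn negative and N5 positive. C2 has a double bond to a terminal methylene carbon and a single bond to N5. N5 bears one hydrogen and has a double bond to C7, and C7 carries a methyl group and a hydroxyl group. The other molecule is propane. Its reacting atom is the central carbon, C1, which bears two methyl groups, the hydrogen named H1 and one further hydrogen. C1-H1 breaks and C7-H1 forms, which hands H1 from C1 to C7. C1-C2 forms as the new carbon-carbon bond, and C7-N5 drops to a single bond. The product is uncharged as drawn: C2 now bears an isopropyl group, and C7 is a saturated carbon bearing the former H1. The two barriers are taken from the separated molecules; one level serves throughout, B3LYP-D3(BJ)/def2-SVP, for geometries and harmonic frequencies too; free energies are for ideal gases at 1 atm each, 298.15 K; in this class two molecules meet at the saddle point. Zero-point energy, thermal enthalpy and entropy all change on the way up; the first two changes, and minus the temperature times the third, make the electronic barrier a free energy of activation. A correction of +9.6 kcal/mol leads from this step's barrier of 33.6 kcal/mol in electronic energy to 43.2 kcal/mol in free energy. +11.7 kcal/mol is the entropy term by itself: where two molecules moved and turned freely, one unit does so at the saddle point, and the rest has become vibration. The class is counted over 64 steps: their median correction is +9.7 kcal/mol, and four in five of them fall between +8.0 kcal/mol and +11.4 kcal/mol; the step told here lies inside that range. An estimate for a further step of the class: its electronic barrier and 9.7 kcal/mol on top, give or take 1.7 kcal/mol; at least four counted steps in five bear that out. 33.6 kcal/mol plus 9.7 kcal/mol makes 43.3 kcal/mol; computed: 43.2 kcal/mol; the gap, 0.1 kcal/mol, lies inside the margin.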